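I start with the drawing: `O=[N+]([O-])/[CH:2]=[CH:8]/[CH:3]=[CH2:4].CC(=O)OC[CH:9]=[O:1]>>CC(=O)OC[C@H:9]1[CH2:4][CH:3]=[CH:8][C@@H:2]([N+](=O)[O-])[O:1]1`. The nitro group sits on C2, and C2 gains a bond. C4 is the bare methylene end of the diene, and it gains a bond as well. C3 and C8 are the inner carbons. On the other side stands the aldehyde, with C9 and O1 as its reacting atoms. C4-C9 forms. C2-O1 forms. C9-O1, C2-C8 and C3-C4 drop to single bonds, and C3-C8 rises to a double bond. The drawn product holds a ring of six atoms, with O1 in it.

What differs between the two members is the group on C9. Here it is acetoxymethyl. In the other member it is difluoromethyl, on the aldehyde `[O:1]=[CH:9]C(F)F`. That places the change directly on an atom that gains a bond, and next to O1.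

What would the group do? The forecaster reasoned that O1 would push into the diene at C2. It thought that the difluoromethyl group would pull electron density hard out of the carbonyl. It reasoned that O1 would then be a poorer nucleophile toward C2. The forecaster argued that the ester of the acetoxymethyl group would pull less, with a methylene standing between it and C9. The forecaster expected the acetoxymethyl member to have the lower barrier; it guessed a definite size for the gap.

Unless something else is named, barriers are counted from the separated molecules and given in electronic energy, in the gas phase, at ωB97M-V/def2-TZVP//B3LYP-D3(BJ)/def2-SVP. As to the order of the two members, the blind forecast that the acetoxymethyl member would have the lower barrier does not hold: the barrier in electronic energy above the separated molecules at ωB97M-V/def2-TZVP//B3LYP-D3(BJ)/def2-SVP in the gas phase for the acetoxymethyl member, 26.6 kcal/mol, is higher than that for the difluoromethyl member, 22.4 kcal/mol. Now the gap itself. The barrier in electronic energy above the separated molecules at ωB97M-V/def2-TZVP//B3LYP-D3(BJ)/def2-SVP in the gas phase of the acetoxymethyl member lies 4.2 kcal/mol above that of the difluoromethyl member. The blind forecast of 2.5 kcal/mol for the gap by which the acetoxymethyl member would lie below the other, both barriers taken in electronic energy above the separated molecules at ωB97M-V/def2-TZVP//B3LYP-D3(BJ)/def2-SVP in the gas phase, came out 6.7 kcal/mol too large.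

I go to the endo transition state of each member, with six reacting atoms in the ring. Before I weigh any bond, the charges are IAO charges and the bond orders are of Wiberg's kind, in the IAO basis, at B3LYP-D3(BJ)/def2-SVP. The group stands on C9. The bond to ask about next is C4-C9, beside C2-O1. I take the acetoxymethyl member, where C4-C9 is further along than C2-O1 at the transition state of the acetoxymethyl member. I turn to the difluoromethyl member, where C4-C9 is further along than C2-O1 at the transition state of the difluoromethyl member. Several quantities can be set side by side now. The two members are about the same in the mean share of their change in bond order that the two forming bonds have made, the charge on C4, the charge on C2, the charge on O1 and the synchronicity, all at the transition state.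

C9 carries the group. I look at the charge on that atom. The charge on C9 at the transition state of the acetoxymethyl member, 0.16 e, is more positive than that at the transition state of the difluoromethyl member, 0.13 e.

Where does each step end? The reaction energy in electronic energy between the separate, relaxed molecules of the two sides at ωB97M-V/def2-TZVP//B3LYP-D3(BJ)/def2-SVP in the gas phase for the acetoxymethyl member, -30.8 kcal/mol, is higher than that for the difluoromethyl member, -34.9 kcal/mol.

I come back to the barriers: the barrier in electronic energy above the separated molecules at B3LYP-D3(BJ)/def2-SVP in the gas phase for the difluoromethyl member, 16.2 kcal/mol, is lower than that for the acetoxymethyl member, 19.6 kcal/mol.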